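Start with the groups on and next to the reacting atoms, and keep this drawing in front of you: `C/[N:1]=[N+:7](\C)[N-:5]C(=O)C(F)(F)F.O=[N+]([O-])[CH:4]=[CH2:9]>>C[N:1]1[N:7](C)[N:5](C(=O)C(F)(F)F)[C@H:4]([N+](=O)[O-])[CH2:9]1`.

The step drawn here, read from left to right, is a 1,3-dipolar cycloaddition of an azimine to an alkene.

What do you find along the azimine, reading N1, N7, N5? N1 bears a methyl group and is drawn with a double bond to N7. N7, the middle atom, bears a second methyl group and the formal positive charge. N5 bears the formal negative charge and a trifluoroacetyl group, attached through its carbonyl carbon. And the other molecule? It is nitroethene, whose alkene carbons are C4, bearing the nitro group and one hydrogen, and C9, the methylene end.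

Now turn to the right-hand side. What do you see there? One molecule, a ring of five atoms with three nitrogens in a row and two carbons, and every ring bond drawn single. Which bonds are new? N1-C9 forms, joining one end of the nitrogen chain to the methylene end, and N5-C4 forms, joining the other end to the carbon with the nitro group. Which bonds are gone? No bond is lost outright in the drawing, but N1-N7 drops to a single bond and C9-C4 drops to a single bond. The formal charges on N7 and N5 are gone from the drawing of the product. C4 is now a stereocentre, with N5, C9, the nitro group and a hydrogen as its four substituents.

The geometries come from B3LYP-D3(BJ)/def2-SVP and stay the same at both levels; by reaction energy is meant the difference between the separate, relaxed molecules of the two sides; all energies are electronic energies in the gas phase.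

At M06-2X/def2-TZVP this step's reaction energy is -42.3 kcal/mol; at ωB97M-V/def2-TZVP it is -44.2 kcal/mol, a shift of -1.9 kcal/mol.

Over 232 counted steps of this class, the median shift is -2.1 kcal/mol and eight of ten fall between -2.6 kcal/mol and -1.2 kcal/mol; this step is among those counted and lies inside that span.

Given a further step of the class, take 2.1 kcal/mol off the value at M06-2X/def2-TZVP, and the result estimates that step's reaction energy at ωB97M-V/def2-TZVP, usually to within 0.9 kcal/mol, as far as that span reaches from the median; what the margin covers is the shift's spread among the counted steps, not the error of either level.

This step by the rule: -42.3 kcal/mol less 2.1 kcal/mol comes to -44.4 kcal/mol, where ωB97M-V/def2-TZVP gives -44.2 kcal/mol, 0.2 kcal/mol away, inside the margin.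

How often such an estimate holds was counted on some computed cases of the class; for further cases it may hold less often.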